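I start with the bonds in `CCC(=O)[C:4]1=[CH:1][O:2][C:3]1(C)C>>CCC(=O)[C:4]([CH:1]=[O:2])=[C:3](C)C`. O2-C3 has to break. No bond between a new pair of atoms forms. O2-C1 rises to a double bond. C4-C3 rises to a double bond. C1-C4 drops to a single bond.

Now the neighbours. The reactant holds a four-membered ring. C3 carries two methyl groups. C1 carries one hydrogen. C4 carries the propanoyl group, with its ketone carbonyl attached directly to the ring. In the product, C1 is an aldehyde carbon, and C3 and C4 are the two ends of a carbon-carbon double bond. The step drawn here, read from left to right, is a four-electron ring opening of a 2H-oxete.

What do I have to settle? How long does O2-C3 get at the saddle point? Do the ring bonds move with it? Does O2 take up charge as that bond stretches? Where does the transition state lie between the two ends? How high is the climb? I take these in turn.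

Length comes first. The path runs from O2-C3 at 1.52 Å at the reactant end of the path to O2-C3 at 2.13 Å at the transition state.

For the bonds I need a common measure. Bond orders are Wiberg bond orders in the IAO basis and charges are IAO charges, at B3LYP-D3(BJ)/def2-SVP. The breaking bond keeps an O2-C3 bond order of 0.35 at the transition state. O2-C3 has made 63% of its change in bond order. For the bonds around the ring I note an O2-C1 bond order of 1.48, a C4-C3 bond order of 1.11 and a C1-C4 bond order of 1.38.

Next I compare the two ends of the breaking bond. The path takes the oxygen from a charge of -0.35 e on O2 at the reactant end of the path to a charge of -0.45 e on O2 at the transition state. The carbon end goes from a charge of 0.26 e on C3 at the reactant end of the path to a charge of 0.31 e on C3 at the transition state.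

I can place the saddle point now. This is a late transition state. I also want the shape of the path, and along the path the bonds change in one stage.

Now the energy. Barriers are counted from the minimum at the reactant end of the path; unless something else is named they are given in free energy (harmonic, 1 atm), in the gas phase, at ωB97M-V/def2-TZVP//B3LYP-D3(BJ)/def2-SVP. The calculation gives a 21.5 kcal/mol barrier in free energy (harmonic, 1 atm) above the minimum at the reactant end of the path at ωB97M-V/def2-TZVP//B3LYP-D3(BJ)/def2-SVP in the gas phase. That leaves the end of the step. The computed step finishes with a -13.6 kcal/mol reaction energy in free energy (harmonic, 1 atm) between the minima at the two ends of the path at ωB97M-V/def2-TZVP//B3LYP-D3(BJ)/def2-SVP in the gas phase.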